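In `C[N:1]=[N+:4]=[N-:7].CC(=O)OC[C:2]#[C:8]C>>CC(=O)OC[c:2]1[n:7][n:4][n:1](C)[c:8]1C`, C8 of the alkyne carries a methyl group, and C2 carries a methylene group joined through oxygen to the acetyl group. The azide has a methyl group on N1, while N7 is its bare terminal nitrogen and N4 its central one.

As drawn, from left to right, this step is a 1,3-dipolar cycloaddition of an azide to an alkyne.

N1-C8 and N7-C2 are the two bonds that form, and the product holds a ring of five atoms, three of them nitrogen.

The forecaster reasoned that two pi bonds would be traded for two sigma bonds. It expected a strongly negative reaction energy from that trade. The forecaster reasoned that the azide would have to bend at N4 and that the alkyne would have to bend its substituents away from linearity. It reasoned that this cost would govern the barrier. The forecaster thought that neither partner had a group to lower this cost. It judged that the ester group stood too far from the triple bond to polarise it. The forecaster expected a barrier slightly above that of a terminal alkyne with an alkyl azide.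

For the energies that come next, unless something else is named, barriers are counted from the separated molecules and given in electronic energy, in the gas phase, at ωB97M-V/def2-TZVP//B3LYP-D3(BJ)/def2-SVP. The calculation gives a 19.2 kcal/mol barrier above the separated molecules, in electronic energy at ωB97M-V/def2-TZVP//B3LYP-D3(BJ)/def2-SVP in the gas phase. As for the height of this saddle point, the blind forecast of 27.0 kcal/mol for the barrier in electronic energy above the separated molecules at ωB97M-V/def2-TZVP//B3LYP-D3(BJ)/def2-SVP in the gas phase turned out 7.8 kcal/mol too high.

The same saddle point can be quoted in other kinds of energy, taken here one after the other. Zero-point energy enters in a 20.0 kcal/mol barrier above the separated molecules, in electronic energy with zero-point energy at ωB97M-V/def2-TZVP//B3LYP-D3(BJ)/def2-SVP in the gas phase. The enthalpy of activation is the heat content of the transition state minus that of the reactants at a given temperature. This kind of energy yields a 19.5 kcal/mol barrier above the separated molecules, in enthalpy at ωB97M-V/def2-TZVP//B3LYP-D3(BJ)/def2-SVP in the gas phase. The next kind gives a 32.5 kcal/mol barrier above the separated molecules, in free energy (harmonic, 1 atm) at ωB97M-V/def2-TZVP//B3LYP-D3(BJ)/def2-SVP in the gas phase. A separate treatment of the low modes gives a 33.0 kcal/mol barrier above the separated molecules, in free energy (low modes after Grimme, 1 atm) at ωB97M-V/def2-TZVP//B3LYP-D3(BJ)/def2-SVP in the gas phase. A switch of standard state gives a 31.1 kcal/mol barrier above the separated molecules, in free energy (low modes after Grimme, 1 M) at ωB97M-V/def2-TZVP//B3LYP-D3(BJ)/def2-SVP in the gas phase.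

What remains is the starting point of the count. The two partners form a complex at the reactant end of the path, and that minimum yields a 25.5 kcal/mol barrier above the complex of the two partners, in electronic energy at ωB97M-V/def2-TZVP//B3LYP-D3(BJ)/def2-SVP in the gas phase. Counted from the complex of the two partners the barrier in electronic energy at B3LYP-D3(BJ)/def2-SVP in the gas phase is 9.1 kcal/mol higher than counted from the separated molecules. One caution: in a basis of this size each partner borrows the other's basis functions once the two are close, which lowers the complex and the transition state by a few kcal/mol against the separated molecules (basis-set superposition).

The step ends at the product. The path shows a reaction energy of -69.0 kcal/mol between the minima at the two ends of the path, in electronic energy at ωB97M-V/def2-TZVP//B3LYP-D3(BJ)/def2-SVP in the gas phase. The geometry method shows a reaction energy of -66.2 kcal/mol between the minima at the two ends of the path, in electronic energy at B3LYP-D3(BJ)/def2-SVP in the gas phase. The free molecules show a reaction energy of -78.3 kcal/mol between the separate, relaxed molecules of the two sides, in electronic energy at ωB97M-V/def2-TZVP//B3LYP-D3(BJ)/def2-SVP in the gas phase. The blind forecast of -58.0 kcal/mol for the reaction energy in electronic energy between the separate, relaxed molecules of the two sides at ωB97M-V/def2-TZVP//B3LYP-D3(BJ)/def2-SVP in the gas phase turned out 20.3 kcal/mol too high.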